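In `[CH:3]#[N+:6][CH2-:1]` the reacting atoms are the two ends of a three-atom chain: C3 bears one hydrogen and is triply bonded to N6, N6 carries the formal positive charge, and C1 is a methylene end with the formal negative charge. In `C[C:8]#[C:9]c1cccc(Cl)c1` the two carbons of the triple bond are told apart by what they carry: C8 has a methyl group, and C9 has a phenyl ring with chlorine in the meta position. Each end of the chain can meet either carbon of the triple bond, and this gives a fork with two drawn outcomes.

Path 2 is `[CH:3]#[N+:6][CH2-:1].C[C:8]#[C:9]c1cccc(Cl)c1>>C[C:8]1=[C:9](c2cccc(Cl)c2)[CH:3]=[N:6][CH2:1]1`. Here C3-C9 forms and C1-C8 forms, which joins the hydrogen-bearing carbon to the aryl-bearing carbon and the methylene end to the methyl-bearing carbon. Path 1 is `[CH:3]#[N+:6][CH2-:1].C[C:8]#[C:9]c1cccc(Cl)c1>>C[C:8]1=[C:9](c2cccc(Cl)c2)[CH2:1][N:6]=[CH:3]1`. Here C3-C8 forms and C1-C9 forms, which swaps the pairing. Both products are five-membered rings with one nitrogen, each drawn with one carbon-carbon double bond and one carbon-nitrogen double bond.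

The forecaster reasoned that C1 would be the nucleophilic end of the chain and C3 the electrophilic one, which is probably mistaken, as the nucleophilic end of such a nitrile ylide is usually the nitrile carbon, here C3. From its premise, the forecaster reasoned that the outcome would hinge on matching C1 with the more electrophilic alkyne carbon. Attack at C8 should build negative character at C9, where the aryl ring could delocalize it. Attack at C9 would put that character on the methyl-bearing C8, and the forecaster thought that destabilizing. The forecaster expected that path 2 would have the lower barrier. It reasoned that the alkyne polarization would be moderate, and it judged that path 2 would lie below path 1 by a definite gap.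

Unless something else is named, an energy here is an electronic energy at ωB97M-V/def2-TZVP on geometries from B3LYP-D3(BJ)/def2-SVP in the gas phase, and a barrier is counted from the separated molecules. The blind forecast that path 2 would have the lower barrier does not hold: the barrier in electronic energy above the separated molecules at ωB97M-V/def2-TZVP//B3LYP-D3(BJ)/def2-SVP in the gas phase on path 2, 11.5 kcal/mol, is higher than that on path 1, 10.1 kcal/mol. As for the size of the separation, the blind forecast of 2.5 kcal/mol for the gap by which path 2 would lie below the other, both barriers taken in electronic energy above the separated molecules at ωB97M-V/def2-TZVP//B3LYP-D3(BJ)/def2-SVP in the gas phase, came out 3.9 kcal/mol too large.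

The saddle points themselves come next. For these structures, by bond order is meant the Wiberg bond order in the IAO basis, by charge the IAO charge, at B3LYP-D3(BJ)/def2-SVP. The transition state is early in both paths. In the optimised geometries, C1-C8 at the transition state of path 2, 2.39 Å, is shorter than C3-C9, 2.50 Å. Path 1 brings the other pairing of atoms into contact, and C3-C8 at the transition state of path 1, 2.34 Å, is shorter than C1-C9, 2.53 Å. Bond by bond, at the transition state of path 1, C3-C8 and C1-C9 are about equally far along.

With both saddle points described, the two barriers can be set side by side: the barrier in electronic energy above the separated molecules at ωB97M-V/def2-TZVP//B3LYP-D3(BJ)/def2-SVP in the gas phase of path 2 lies 1.4 kcal/mol above that of path 1. Path 1 is favoured over path 2, of the paths computed.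

What can be compared across the two saddle points is the charge on each reacting carbon. For the hydrogen-bearing carbon, the charge on C3 at the transition state of path 1, -0.11 e, and that at the transition state of path 2, -0.11 e, are about the same. The methylene end shows -0.21 e on C1 at the transition state of path 1 and -0.23 e on C1 at the transition state of path 2. The alkyne carbons show -0.03 e on C8 at the transition state of path 1 and -0.11 e on C9. On path 2 the same two atoms show -0.06 e on C8 at the transition state of path 2 and -0.07 e on C9.

The two ring products can be compared as well: the reaction energy in electronic energy between the separate, relaxed molecules of the two sides at ωB97M-V/def2-TZVP//B3LYP-D3(BJ)/def2-SVP in the gas phase on path 1, -93.2 kcal/mol, and that on path 2, -93.4 kcal/mol, are about the same. One comparison remains, that with the method used for the geometries. The barrier in electronic energy above the separated molecules at B3LYP-D3(BJ)/def2-SVP in the gas phase on path 2, 9.3 kcal/mol, is higher than that on path 1, 7.6 kcal/mol.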